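The one bond that has to break in `CC(C)O[C@H:1]1[CH2:4][C:8](c2ccccc2)=[N:3]1>>CC(C)O/[CH:1]=[N:3]/[C:8](c1ccccc1)=[CH2:4]` is C4-C1. Nothing new is joined. C4-C8 rises to a double bond, N3-C1 rises to a double bond, and C8-N3 drops to a single bond. Read from the drawing, the starting material is a four-membered ring of C1, C4, C8 and N3, with the isopropoxy group on C1 and the phenyl group on C8. The product is an open chain that runs C1, N3, C8, C4.

As drawn, from left to right, this step is a four-electron ring opening of a 1-azetine.

A chemist who wants to use this ring needs a barrier, and a barrier in a paper is always a barrier at some level. The saddle point and the minima on both sides were optimised once, at B3LYP-D3(BJ)/def2-SVP, and every other level here is a single point on those same geometries. How high is the barrier to opening C4-C1 at the level of the geometry? How far does the number differ at each other level? What reaction energy goes with each one?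

The level is B3LYP-D3(BJ)/def2-SVP in the gas phase and the energies are given in electronic energy, unless something else is named; a barrier is counted from the reactant at its lowest located minimum. In the calculation, the ring opening has a barrier of 21.3 kcal/mol in electronic energy above the reactant at its lowest located minimum at B3LYP-D3(BJ)/def2-SVP in the gas phase. The balance between the two sides comes out as a -13.7 kcal/mol reaction energy in electronic energy between the separate, relaxed molecules of the two sides at B3LYP-D3(BJ)/def2-SVP in the gas phase.

Now the other levels, one name at a time, on the geometries already in hand. The first name on those geometries gives a barrier of 23.4 kcal/mol in electronic energy above the reactant at its lowest located minimum at PBE0-D3(BJ)/def2-SVP//B3LYP-D3(BJ)/def2-SVP in the gas phase, and the two sides stand at a -9.0 kcal/mol reaction energy in electronic energy between the separate, relaxed molecules of the two sides at PBE0-D3(BJ)/def2-SVP//B3LYP-D3(BJ)/def2-SVP in the gas phase. In electronic energy in the gas phase, the change from B3LYP-D3(BJ)/def2-SVP to PBE0-D3(BJ)/def2-SVP//B3LYP-D3(BJ)/def2-SVP raises the barrier, counted from the reactant at its lowest located minimum, by 2.1 kcal/mol.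

With that name kept and the basis set changed, the same geometries give a barrier of 22.8 kcal/mol in electronic energy above the reactant at its lowest located minimum at PBE0-D3(BJ)/def2-TZVP//B3LYP-D3(BJ)/def2-SVP in the gas phase, alongside a -9.4 kcal/mol reaction energy in electronic energy between the separate, relaxed molecules of the two sides at PBE0-D3(BJ)/def2-TZVP//B3LYP-D3(BJ)/def2-SVP in the gas phase. In electronic energy in the gas phase, the change from B3LYP-D3(BJ)/def2-SVP to PBE0-D3(BJ)/def2-TZVP//B3LYP-D3(BJ)/def2-SVP raises the barrier, counted from the reactant at its lowest located minimum, by 1.6 kcal/mol.

The next name comes with two basis sets, taken in turn. On the first, the ring opening comes with a barrier of 24.5 kcal/mol in electronic energy above the reactant at its lowest located minimum at M06-2X/6-31G(d)//B3LYP-D3(BJ)/def2-SVP in the gas phase, and the two sides stand at a -9.6 kcal/mol reaction energy in electronic energy between the separate, relaxed molecules of the two sides at M06-2X/6-31G(d)//B3LYP-D3(BJ)/def2-SVP in the gas phase. In electronic energy in the gas phase, the change from B3LYP-D3(BJ)/def2-SVP to M06-2X/6-31G(d)//B3LYP-D3(BJ)/def2-SVP raises the barrier, counted from the reactant at its lowest located minimum, by 3.2 kcal/mol. On the second basis set of this pair, the same geometries give a barrier of 23.8 kcal/mol in electronic energy above the reactant at its lowest located minimum at M06-2X/6-311+G(d,p)//B3LYP-D3(BJ)/def2-SVP in the gas phase, next to a -10.6 kcal/mol reaction energy in electronic energy between the separate, relaxed molecules of the two sides at M06-2X/6-311+G(d,p)//B3LYP-D3(BJ)/def2-SVP in the gas phase. In electronic energy in the gas phase, the change from B3LYP-D3(BJ)/def2-SVP to M06-2X/6-311+G(d,p)//B3LYP-D3(BJ)/def2-SVP raises the barrier, counted from the reactant at its lowest located minimum, by 2.5 kcal/mol.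

That leaves one more name. The same saddle point and minima give a barrier of 24.7 kcal/mol in electronic energy above the reactant at its lowest located minimum at ωB97X-D/def2-TZVP//B3LYP-D3(BJ)/def2-SVP in the gas phase, together with a -9.3 kcal/mol reaction energy in electronic energy between the separate, relaxed molecules of the two sides at ωB97X-D/def2-TZVP//B3LYP-D3(BJ)/def2-SVP in the gas phase. In electronic energy in the gas phase, the change from B3LYP-D3(BJ)/def2-SVP to ωB97X-D/def2-TZVP//B3LYP-D3(BJ)/def2-SVP raises the barrier, counted from the reactant at its lowest located minimum, by 3.5 kcal/mol.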